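`C/[N:8]=[CH:4]/[CH-:3][N+:6]#[C:7]C#N`

On the drawing, a methyl group sits on N8 and a cyano group on C7, the two atoms that end up bonded: `C/[N:8]=[CH:4]/[CH-:3][N+:6]#[C:7]C#N>>C[n:8]1[cH:4][cH:3][n:6][c:7]1C#N`. As drawn, from left to right, this step is a ring closure of a C-imidoyl nitrile ylide to an imidazole. The reactant is an open chain whose backbone runs N8, C4, C3, N6, C7. N8 is double-bonded to C4, and C4 and C3 each carry one hydrogen. C3 also bears the formal negative charge, while N6 bears the formal positive charge and is triple-bonded to C7. The product is a neutral five-membered ring built from those five atoms, and N6 is a ring nitrogen with no substituent. The one new bond is C7-N8, which closes the ring, and no bond breaks. With the ring written in localised bonds, C4-N8 drops to a single bond, C3-C4 rises to a double bond, and C7-N6 drops to a double bond. Both formal charges are gone on the product side. A reaction energy is the difference between the reactant and the product, each at its lowest located minimum; electronic energies in the gas phase are used throughout; the two levels differ in how the energy is computed, not in the structures: the geometries are those of B3LYP-D3(BJ)/def2-SVP. From B3LYP-D3(BJ)/def2-SVP to ωB97M-V/def2-TZVP this step's reaction energy goes from -61.0 kcal/mol to -68.5 kcal/mol: a shift of -7.5 kcal/mol. For this class (77 counted steps), the shift has a median of -7.2 kcal/mol, eight of ten from -8.3 kcal/mol to -6.1 kcal/mol; among those counted, this step lies inside that span. Given a further step of the class, take 7.2 kcal/mol off its reaction energy at B3LYP-D3(BJ)/def2-SVP to estimate the one at ωB97M-V/def2-TZVP, usually to within 1.1 kcal/mol, as far as that span reaches from the median; the margin tells how well the one level can stand in for the other in this class, not how accurate either is. For this step the rule yields -61.0 kcal/mol less 7.2 kcal/mol, that is -68.2 kcal/mol, where ωB97M-V/def2-TZVP gives -68.5 kcal/mol, a gap of 0.3 kcal/mol, inside the margin; the rule aside, 7.5 kcal/mol separates the value at B3LYP-D3(BJ)/def2-SVP from the value at ωB97M-V/def2-TZVP.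

How often such an estimate holds was counted on some computed cases of the class; for further cases it may hold less often.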